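`C[C:9](C)=[N+:5]=[N-:4].COC(=O)O[CH:3]=[C:8](C)C`

Bonds to make: C9-C8 and N4-C3, both new in `C[C:9](C)=[N+:5]=[N-:4].COC(=O)O[CH:3]=[C:8](C)C>>COC(=O)O[C@H:3]1[N:4]=[N:5][C:9](C)(C)[C:8]1(C)C`. Nothing drawn breaks outright, but C9-N5 drops to a single bond and C8-C3 drops to a single bond.

Going through the left side atom by atom. On the diazo side, C9 carries two methyl groups and is double-bonded to N5, which holds the positive formal charge, while the terminal N4 holds the negative one. On the alkene side, C3 carries one hydrogen and the oxygen of the carbonate group, C8 carries two methyl groups, and the double bond joins C3 to C8.

Now the right side. C3, N4, N5, C9 and C8 make up a ring of five atoms, with N4 doubly bonded to N5. C3 keeps its hydrogen and its carbonate oxygen, and C9 and C8 each keep their two methyl groups. The new connections pair C9 with C8 and N4 with C3, so the two carbons bearing methyl groups meet each other, and the carbon bearing the carbonate group meets the terminal nitrogen.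

As drawn, from left to right, this step is a 1,3-dipolar cycloaddition of a diazo compound to an alkene.

Conventions before any numbers: what follows is electronic energy at B3LYP-D3(BJ)/def2-SVP in the gas phase, with each barrier counted from the complex of the two partners, wherever nothing else is named. Bond orders are Wiberg bond orders in the IAO basis and charges are IAO charges.

Where does the transition state lie? The transition state comes at 39% of the stretch of the path in which the bonds change. Look there at C9 and C8, and at N4 and C3. Once 39% of the stretch of the path in which the bonds change lies behind, the electronic energy at B3LYP-D3(BJ)/def2-SVP in the gas phase has come to 22.0 kcal/mol above the complex of the two partners; C9-C8 measures 2.31 Å (bond order 0.33), N4-C3 measures 2.22 Å (0.32).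

How high is the barrier? The calculation gives a barrier of 22.0 kcal/mol at B3LYP-D3(BJ)/def2-SVP in the gas phase, in electronic energy, above the complex of the two partners. Right beside it stands a barrier of 23.1 kcal/mol at ωB97M-V/def2-TZVP//B3LYP-D3(BJ)/def2-SVP in the gas phase, in electronic energy, above the complex of the two partners.

How far have the bond changes come at the transition state? Judged by how far the bond changes have come at the transition state, 34% on average (under 40% early, over 60% late), the transition state is early; the per cent of the stretch says where it lies on the way, which is another measure.

Which of C9-C8 and N4-C3 has come further there? C9-C8 and N4-C3 are about equally far along at the transition state.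

And do C9-C8 and N4-C3 change together or one after the other? Along the path C9-C8 and N4-C3 change together. The path runs in one stage.

At which point of the stretch is each new bond half changed? C9-C8 is half changed at 49% of the stretch of the path in which the bonds change, and N4-C3 is half changed at 52% of that stretch.

Now to C9-C8 and N4-C3 once more. Once 100% of the stretch of the path in which the bonds change lies behind, the electronic energy at B3LYP-D3(BJ)/def2-SVP in the gas phase has come to 15.6 kcal/mol below the complex of the two partners; C9-C8 measures 1.67 Å (bond order 0.91), N4-C3 measures 1.61 Å (0.89).

From the point at 100% of that stretch the energy has 7.1 kcal/mol yet to fall to the minimum at the product end of the path. The step as drawn has a -22.7 kcal/mol reaction energy at B3LYP-D3(BJ)/def2-SVP in the gas phase, in electronic energy, between the minima at the two ends of the path. B3LYP-D3(BJ)/def2-SVP puts this step's reaction energy too high: on the same geometries ωB97M-V/def2-TZVP gives -33.8 kcal/mol.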